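How high is the barrier when the saturated ring of this molecule leaves its starting shape? The structure is `[nH]1c2nc(Nc3cccc(Cl)c3)[n:10][c:5](c2cc1)[N:3]1[CH2:1][CH2:8][C:6]([CH2:4][CH2:9]1)([CH3:2])[NH2:7]`. A neural network potential named OrbMol v2 supplied the geometries and energies. The ring runs through N3, C1, C8, C6, C4 and C9, with C1 and C9 flanking N3, and C8 and C4 flanking C6. C6 stands opposite N3 and carries two groups: a methyl group, C2, and an amino group, N7. N3 is bonded to C5 of a pyrrolopyrimidine, and N10 of that fused system sits beside C5. The carbon between the two pyrimidine nitrogens bears an amine nitrogen, which leads to a chlorine-bearing phenyl ring. The motion is a piperidine ring moving out of its chair. The drawing leaves several questions open. Which way do C2 and N7 point from C6? C2 on C6 is equatorial and N7 on C6 is axial in the starting chair. The path starts from this chair, which need not be the lower one. Which shapes bound the step? The ring begins as a chair and ends as a twist-boat. How deep does the ring pucker along the way? The total pucker of the ring moves from 0.54 Å through 0.63 Å at the saddle to 0.76 Å. Does N3 stay planar? The angle sum at N3 moves from about 360° through 359° at the saddle point to about 355°. Does the fused system hold still on its bond to N3? A turn about N3-C5 comes with the motion. The twist about N3-C5 (zero when flat) measures about 10° at the saddle point. The potential aims to copy ωB97M-V in def2-TZVPD. What does the step cost? Gas-phase electronic energy is meant, measured from the first minimum. The chair faces a barrier of 4.1 kcal/mol. The path started from a single starting conformer. The end lies 1.8 kcal/mol above the start. The twist-boat faces 2.3 kcal/mol for the reverse step. The step stops before the inverted chair, which was not computed.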